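How much does it cost to get from the left side to the right side of `c1cc([CH2:7][C:2][Cl:8])co1>>c1cc(/[CH:7]=[CH:2]\[Cl:8])co1`? The step drawn here, read from left to right, is a 1,2-shift of hydrogen in a singlet carbene. Before any energy can be asked for, the drawing has to be read. On the left, C2 is bonded to C7 and Cl8 and to nothing else. C7 holds H7, a second hydrogen and a five-membered ring with one oxygen in it. On the right, the former H7 stands on C2, and C7 and C2 are joined by a double bond. So H7-C2 forms, H7-C7 breaks, and C7-C2 rises to a double bond in the same step. Cl8 stands on C2 in both drawings, and no bond of the ring is drawn as changing.

What has to be known next? Where H7 stands while it travels between its two carbons. The saddle point has H7-C2 at 1.41 Å and H7-C7 at 1.26 Å at the transition state. What are the same bonds at the ends of the path, for scale? The calculation has H7-C7 at 1.11 Å at the reactant end of the path and H7-C2 at 1.09 Å at the product end of the path. Does one motion carry H7 across? The optimised structure has a single imaginary frequency of 960i cm-1. How is the stretching in that mode divided between the two bonds? Of the stretching of the two forming and breaking bonds in the imaginary mode, H7-C2 makes up 69%.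

Lengths alone leave open how much bonding has changed. Bond orders are Wiberg bond orders in the IAO basis and charges are IAO charges, at B3LYP-D3(BJ)/def2-SVP. How far has each bond come? H7-C2 stands at 36% of its change in bond order at the transition state, and H7-C7 stands at 40% of its change in bond order. C7-C2 and Cl8-C2 remain to be read, and they carry a bond order of 1.37 for C7-C2 and a bond order of 1.10 for Cl8-C2.

Does charge shift as the hydrogen crosses? The moving atom pairs a charge of 0.18 e on H7 at the reactant end of the path with a charge of 0.25 e on H7 at the transition state. The carbon that receives it goes with a charge of -0.16 e on C2 at the reactant end of the path and a charge of -0.26 e on C2 at the transition state. The carbon that gives it up has a charge of -0.27 e on C7 at the reactant end of the path and a charge of -0.16 e on C7 at the transition state.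

Where between reactant and product does this saddle point lie? This is an early transition state, and the path runs in one stage.

Now the cost asked about at the start. What follows is electronic energy with zero-point energy at ωB97X-D/def2-SVP on geometries from B3LYP-D3(BJ)/def2-SVP in the gas phase, with each barrier counted from the reactant at its lowest located minimum, wherever nothing else is named. Does the height depend on the method chosen? On the geometries optimised at B3LYP-D3(BJ)/def2-SVP, the saddle point's and those of the minima on both sides, the barrier in electronic energy with zero-point energy above the reactant at its lowest located minimum in the gas phase comes to 5.1 kcal/mol at B3LYP-D3(BJ)/def2-SVP, 6.3 kcal/mol at B3LYP-D3(BJ)/6-31G(d), 4.8 kcal/mol at M06-2X/def2-TZVP, 6.1 kcal/mol at ωB97X-D/def2-TZVP and 5.3 kcal/mol at ωB97X-D/def2-SVP. Where does the step end? The calculation closes it with a -62.9 kcal/mol reaction energy in electronic energy with zero-point energy between the reactant and the product, each at its lowest located minimum at ωB97X-D/def2-SVP//B3LYP-D3(BJ)/def2-SVP in the gas phase.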